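The ring in which the bonds change runs through six atoms, and the drawn reaction names them: `CCC(=O)C[N+:7]([B-:9](F)(F)[CH2:6][CH:2]=[CH2:8])=[CH2:4]>>CCC(=O)C[N:7]([B:9](F)F)[CH2:4][CH2:8][CH:2]=[CH2:6]`. Go round it. C4 is a methylene end, doubly bonded to N7, which carries a formal positive charge. N7 is also bonded to B9, which carries two fluorines and a formal negative charge. B9 holds C6, C6 is joined to C2, and C2 is doubly bonded to the terminal carbon C8. C8 and C4 are the two open ends of this chain. The ketone side chain on N7 stays outside the ring.

Which bonds change? C8-C4 forms and C6-B9 breaks. C2-C6 rises to a double bond, C8-C2 drops to a single bond, and N7-C4 drops to a single bond. Boron ends with three neighbours and no formal charge, and so does nitrogen. As drawn, from left to right, this step is a transfer of the allyl group from boron to the imine carbon within the adduct of an allylborane with an imine, over a ring of six, giving an aminoborane. The six reacting atoms form a boat at the transition state.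

How high is the saddle point of this step? One convention comes first: unless something else is named, barriers are counted from the reactant at its lowest located minimum and given in electronic energy, in the gas phase, at ωB97M-V/def2-TZVP//B3LYP-D3(BJ)/def2-SVP. On that count the step has a barrier of 15.8 kcal/mol above the reactant at its lowest located minimum, in electronic energy at ωB97M-V/def2-TZVP//B3LYP-D3(BJ)/def2-SVP in the gas phase.

From where else can the count start? A second starting point lies at the end of the path itself. The same saddle point then carries a barrier of 13.2 kcal/mol above the minimum at the reactant end of the path, in electronic energy at ωB97M-V/def2-TZVP//B3LYP-D3(BJ)/def2-SVP in the gas phase.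

What happens when the level changes and the structures stay the same? Level after level on the same structures (the saddle point and the minima on both sides, from B3LYP-D3(BJ)/def2-SVP), the barrier in electronic energy above the reactant at its lowest located minimum in the gas phase reads 11.6 kcal/mol at B3LYP-D3(BJ)/def2-SVP, 14.5 kcal/mol at M06-2X/def2-TZVP, 10.0 kcal/mol at PBE0-D3(BJ)/def2-SVP, 10.4 kcal/mol at PBE0-D3(BJ)/def2-TZVP and 15.8 kcal/mol at ωB97M-V/def2-TZVP.

How far does each of three levels move from the level of the geometries? In one direction, set against B3LYP-D3(BJ)/def2-SVP, M06-2X/def2-TZVP//B3LYP-D3(BJ)/def2-SVP raises the barrier, counted from the reactant at its lowest located minimum, by 2.9 kcal/mol; both barriers are in electronic energy in the gas phase. In the other direction, set against B3LYP-D3(BJ)/def2-SVP, PBE0-D3(BJ)/def2-SVP//B3LYP-D3(BJ)/def2-SVP lowers the barrier, counted from the reactant at its lowest located minimum, by 1.6 kcal/mol; both barriers are in electronic energy in the gas phase. The third shift runs the same way: set against B3LYP-D3(BJ)/def2-SVP, PBE0-D3(BJ)/def2-TZVP//B3LYP-D3(BJ)/def2-SVP lowers the barrier, counted from the reactant at its lowest located minimum, by 1.2 kcal/mol; both barriers are in electronic energy in the gas phase.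

Where does the step lead? It ends at the aminoborane `C=CCCN(CC(=O)CC)B(F)F`. The step has a reaction energy of -26.7 kcal/mol between the minima at the two ends of the path, in electronic energy at B3LYP-D3(BJ)/def2-SVP in the gas phase. It has a reaction energy of -28.0 kcal/mol between the minima at the two ends of the path, in electronic energy at ωB97M-V/def2-TZVP//B3LYP-D3(BJ)/def2-SVP in the gas phase.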